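`[H]/[N:4]=[CH:2]/N.N[CH2:7][CH2:1]N`

Which bonds have to be made and broken, and between which of the named atoms C1, C2, C7, N4, H1 and H7, in `[H]/[N:4]=[CH:2]/N.N[CH2:7][CH2:1]N>>N[CH2:2][NH2:4].N/[CH:7]=[CH:1]/N`? The class of this step gathers steps that start from two molecules, drawn from a public data set and recomputed at one level, in each of which, as here, a carbon-hydrogen bond forms, a hydrogen-nitrogen bond forms, two carbon-hydrogen bonds break, a carbon-carbon single bond becomes a double bond and a carbon-nitrogen double bond becomes a single bond. Membership goes by the changing bonds and by which of them share an atom, not by what else the molecules bear; the largest member has 9 non-hydrogen atoms.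

What does each molecule bring to the reacting atoms? One partner is formamidine, `[H]/[N:4]=[CH:2]/N`: N4 carries one hydrogen and is double-bonded to C2, and C2 carries one hydrogen and an amino group. The other partner is ethane-1,2-diamine, `N[CH2:7][CH2:1]N`: C7 and C1 are joined by a single bond, and each carries an amino group and two hydrogens. H7 is one of the pair on C7, and H1 is one of the pair on C1.

Which atom receives each hydrogen? The H1-C1 bond breaks and the C2-H1 bond forms, which places H1 on C2. The H7-C7 bond breaks and the N4-H7 bond forms, which places H7 on N4. C2-N4 drops to a single bond, and C7-C1 rises to a double bond. At the saddle point the reacting atoms form a ring of six atoms: C2, H1, C1, C7, H7 and N4.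

What is new in the products? Methanediamine, `N[CH2:2][NH2:4]`, has two hydrogens on C2 and an amino group at N4. Ethene-1,2-diamine, `N/[CH:7]=[CH:1]/N`, has the new double bond, with one hydrogen and one amino group on each of C1 and C7, the amino groups drawn trans.

In this class two molecules meet at the saddle point; level, geometries and harmonic frequencies: B3LYP-D3(BJ)/def2-SVP, gas phase; both barriers count from the separated molecules. Zero-point energy is what a molecule's vibrations keep at absolute zero; a barrier takes in its change from starting point to saddle point. This step has an electronic barrier of 47.9 kcal/mol; with zero-point energy it stands at 44.9 kcal/mol: a correction of -3.0 kcal/mol. 43 steps of the class are counted: their median correction is -3.1 kcal/mol, and four of five run from -3.8 kcal/mol to -2.5 kcal/mol; this step's correction lies inside that range. To estimate a further step of this class, take 3.1 kcal/mol off its electronic barrier and expect to be within 0.7 kcal/mol, as for at least four in five counted steps. On this step the rule predicts 44.8 kcal/mol, the calculation finds 44.9 kcal/mol, 0.1 kcal/mol away, inside the margin. With the geometries unchanged, a better level, ωB97M-V/def2-TZVP, gives this step an electronic barrier of 58.3 kcal/mol.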